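The forecaster's opening thought on seeing `O=[N+]([O-])c1cccc([N:6]=[N+:4]=[N-:3])c1.CO[C:7]#[CH:9]>>CO[c:7]1[n:3][n:4][n:6](-c2cccc([N+](=O)[O-])c2)[cH:9]1` went to the two substituents, the methoxy group on the triple bond and the nitro group on the aryl ring. The step drawn here, read from left to right, is a 1,3-dipolar cycloaddition of an azide to an alkyne. Partner A is `[N-:3]=[N+:4]=[N:6]c1cccc([N+](=O)[O-])c1`, which bears N3, N4 and N6, and partner B is `[CH:9]#[C:7]OC`, which bears C7 and C9. Read from the drawing, the new ring has five members, three of them nitrogen and two of them carbon. N6-C9 forms and N3-C7 forms, while the aryl group stays on N6 and the methoxy group stays on C7. What remains open is how far each new bond has come at the transition state and how high the barrier stands.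

The forecaster reasoned that the methoxy group would push electron density through the triple bond onto C9. It reasoned that the nitro group would withdraw density from the azide, and it mistakenly thought that the acceptor character would sit mainly on N6, whereas the electrophilic end of an azide is the terminal nitrogen, here N3. The forecaster concluded that N6-C9 should be the more developed of the two forming bonds, and that N3-C7 should stay clearly the longer one. On the same basis, the forecaster judged that donor and acceptor were well matched, and it expected an eased barrier for that reason. Loss of the in-plane pi bond and of azide linearity should still cost energy. The forecaster expected an early transition state, since both forming bonds should still be beyond bonding distance and the ring closure should release a great deal of energy.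

The calculation locates a saddle point with a single imaginary frequency of 399i cm-1. Of the stretching of the two forming bonds in the imaginary mode, N6-C9 makes up 33%, and of the stretching of the two forming bonds in the imaginary mode, N3-C7 makes up 67%. On the side of the aryl group, the optimised structure has an N6-C9 distance of 2.23 Å at the transition state. The forecast of 2.15 Å for N6-C9 came out 0.08 Å too short, which counts as a hit. Turning to the methoxy side, the computed geometry shows an N3-C7 distance of 2.23 Å. The forecast of 2.35 Å for N3-C7 came out 0.12 Å too long, which counts as a hit. The path ends in the closed ring with an N6-C9 distance of 1.37 Å at the product end of the path and an N3-C7 distance of 1.36 Å.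

How far have the two bonds come at the saddle point? For this question, charges are IAO charges and bond orders are Wiberg bond orders in the IAO basis, at B3LYP-D3(BJ)/def2-SVP. The two contacts carry an N6-C9 bond order of 0.25 at the transition state and an N3-C7 bond order of 0.27. In the azide and alkyne parts, the same structure has an N4-N3 bond order of 2.13 and a C9-C7 bond order of 2.41. The two forming bonds have made 21% of their change in bond order on average. At the transition state, N6-C9 and N3-C7 are about equally far along, with a synchronicity of 0.99 at the transition state. The forecast that N6-C9 would lead, with N3-C7 clearly the longer bond, does not hold. The path has a single stage. As for the place of the saddle point on the path, the blind forecast that the transition state would be early holds: the saddle point is early.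

The frontier orbitals of the separated partners come next. The gap from the HOMO of partner A to the LUMO of partner B at B3LYP-D3(BJ)/def2-SVP, 8.4 eV, is larger than the gap from the HOMO of partner B to the LUMO of partner A at B3LYP-D3(BJ)/def2-SVP, 3.9 eV. On charge, partner A has taken up 0.05 e of charge at the transition state, and partner B has given up 0.05 e of charge at the transition state.

Energies are the last question. Throughout what remains, energies are given in electronic energy at ωB97M-V/def2-TZVP//B3LYP-D3(BJ)/def2-SVP in the gas phase and a barrier is counted from the separated molecules, unless something else is named. On the cost of reshaping the partners, the electronic distortion energy of partner A at B3LYP-D3(BJ)/def2-SVP in the gas phase, 17.8 kcal/mol, is larger than that of partner B, 10.8 kcal/mol. Set against that cost stands an electronic interaction energy of -13.3 kcal/mol between the two distorted partners at the transition state at B3LYP-D3(BJ)/def2-SVP in the gas phase. The whole step carries a reaction energy of -79.3 kcal/mol at ωB97M-V/def2-TZVP//B3LYP-D3(BJ)/def2-SVP in the gas phase, in electronic energy, between the separate, relaxed molecules of the two sides. With the saddle point and the minima on both sides kept as optimised at B3LYP-D3(BJ)/def2-SVP, the barrier in electronic energy above the separated molecules in the gas phase comes to 15.4 kcal/mol at B3LYP-D3(BJ)/def2-SVP, 14.1 kcal/mol at B3LYP-D3(BJ)/6-31G(d), 19.1 kcal/mol at PBE0-D3(BJ)/def2-TZVP, 24.1 kcal/mol at ωB97X-D/def2-TZVP and 22.3 kcal/mol at ωB97M-V/def2-TZVP. The blind forecast of 15.0 kcal/mol for the barrier in electronic energy above the separated molecules at ωB97M-V/def2-TZVP//B3LYP-D3(BJ)/def2-SVP in the gas phase came out 7.3 kcal/mol too low.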